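The bonds at stake stand in `Cl[C:9]1=[CH:8][CH:1]=[CH:6]C1.CCC[CH:2]=[O:3]>>CCC[C@@H:2]1[C@@H:6]2C[C@@:9](Cl)([CH:8]=[CH:1]2)[O:3]1`: C6-C2 forms and C9-O3 forms. The same partners, the diene `Cl[C:9]1=[CH:8][CH:1]=[CH:6]C1` and the dienophile `CCC[CH:2]=[O:3]`, can also join the other way round, as drawn in `Cl[C:9]1=[CH:8][CH:1]=[CH:6]C1.CCC[CH:2]=[O:3]>>CCC[C@H:2]1[C@:9]2(Cl)C[C@@H:6]([CH:1]=[CH:8]2)[O:3]1`, where C9-C2 forms and C6-O3 forms. With C6-C2 and C9-O3 the path is called meta; with C9-C2 and C6-O3 it is called ortho. The chlorine sits on C9 in both drawings, and C6 carries a hydrogen. On either route C2-O3 drops to a single bond, C6-C1 drops to a single bond, C8-C9 drops to a single bond and C1-C8 rises to a double bond. Each pairing comes as exo and as endo. Four paths thus start from one pair of molecules, and the drawings alone cannot tell them apart in energy.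

At each transition state the reacting atoms form a ring of six atoms: C6, C1, C8, C9, O3 and C2, in one order or the other. The measure of bond change needs stating here: bond orders are Wiberg bond orders in the IAO basis, at B3LYP-D3(BJ)/def2-SVP. What has to be known, then? How long are the new bonds at each saddle point, and how far have they come? How high does each path reach? Do the two new bonds of a path keep pace?

Start with the exo meta path. Its saddle point shows 1.93 Å for C6-C2 and 2.12 Å for C9-O3 at the transition state of the exo meta path, and on average the two forming bonds stand at 44% of their change in bond order. The endo ortho path pairs the atoms the other way, and its optimised structure has 1.99 Å for C9-C2 and 2.04 Å for C6-O3 at the transition state of the endo ortho path; on average the two forming bonds stand at 45% of their change in bond order. Next is the endo meta path, with 1.94 Å for C6-C2 and 2.10 Å for C9-O3 at the transition state of the endo meta path, and on average the two forming bonds stand at 44% of their change in bond order. The exo ortho path comes to 2.04 Å for C9-C2 and 2.00 Å for C6-O3 at the transition state of the exo ortho path, and on average the two forming bonds stand at 46% of their change in bond order.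

These are geometries, and a geometry is silent on height. Heights need energies, and energies need a convention: unless the sentence names something else, read every energy as electronic energy at ωB97M-V/def2-TZVP on geometries from B3LYP-D3(BJ)/def2-SVP in the gas phase and every barrier as measured from the separated molecules. How high, then, does each path reach? In rising order of the barrier in electronic energy above the separated molecules at ωB97M-V/def2-TZVP//B3LYP-D3(BJ)/def2-SVP in the gas phase: the endo ortho path, 20.8 kcal/mol, and the endo meta path, 20.9 kcal/mol, about the same; the exo meta path, 22.3 kcal/mol, and the exo ortho path, 23.1 kcal/mol, about the same.

Can the two endo paths be told apart? The barrier in electronic energy above the separated molecules at ωB97M-V/def2-TZVP//B3LYP-D3(BJ)/def2-SVP in the gas phase of the endo ortho path and that of the endo meta path lie 0.1 kcal/mol apart, which counts as about the same. The endo ortho path and the endo meta path lie too close to name a winner. What of the exo meta path? In the calculation, the barrier in electronic energy above the separated molecules at ωB97M-V/def2-TZVP//B3LYP-D3(BJ)/def2-SVP in the gas phase of the endo ortho path lies 1.5 kcal/mol below that of the exo meta path. And the exo ortho path? Here the barrier in electronic energy above the separated molecules at ωB97M-V/def2-TZVP//B3LYP-D3(BJ)/def2-SVP in the gas phase of the endo ortho path lies 2.3 kcal/mol below that of the exo ortho path. Across all four, the calculation arrives at a range of 2.3 kcal/mol between the lowest and the highest value of the barrier in electronic energy above the separated molecules at ωB97M-V/def2-TZVP//B3LYP-D3(BJ)/def2-SVP in the gas phase in the series.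

What sets the saddle points apart, beyond their heights? A sceptic asks next how evenly each pair of new bonds has formed. In rising order of the synchronicity at the transition state: the exo meta path, 0.72, and the endo meta path, 0.75, about the same; the endo ortho path, 0.86, and the exo ortho path, 0.89, about the same. Which bond has come further on the meta paths? Take them in turn. At the transition state of the exo meta path, C9-O3 is less advanced than C6-C2. For the endo partner, C6-C2 is further along than C9-O3 at the transition state of the endo meta path. Where do the saddle points stand between the two ends of a path? The transition state is central in all four paths.

And what of the products on the far side of each saddle point? In rising order of the reaction energy in electronic energy between the separate, relaxed molecules of the two sides at ωB97M-V/def2-TZVP//B3LYP-D3(BJ)/def2-SVP in the gas phase: the endo meta path, -12.3 kcal/mol, and the endo ortho path, -12.3 kcal/mol, and the exo meta path, -12.2 kcal/mol, and the exo ortho path, -11.6 kcal/mol, about the same.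

One more request remains: a second set of energies for the same four saddle points, for the reader to lay beside the ones above. The exo meta path has an 18.7 kcal/mol barrier in electronic energy above the separated molecules at B3LYP-D3(BJ)/def2-SVP in the gas phase on the exo meta path. The endo ortho path shows a 17.0 kcal/mol barrier in electronic energy above the separated molecules at B3LYP-D3(BJ)/def2-SVP in the gas phase on the endo ortho path. The endo meta path has an 18.1 kcal/mol barrier in electronic energy above the separated molecules at B3LYP-D3(BJ)/def2-SVP in the gas phase on the endo meta path. The exo ortho path shows an 18.9 kcal/mol barrier in electronic energy above the separated molecules at B3LYP-D3(BJ)/def2-SVP in the gas phase on the exo ortho path.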